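Exam question: trace this step along its path from the reactant end to the product end, and state where its transition state lies and in what order its bonds change.

The answer starts at the reactant end of the path, with the two partners as drawn: `C1CC[S:9]C1.N#Cc1ccc([C:7](=[O:4])[O:8][OH:2])cc1>>C1CC[S:9](=[O:2])C1.N#Cc1ccc([C:7]([OH:4])=[O:8])cc1`. The step drawn here, read from left to right, is an oxidation of a sulfide or thiophene at sulfur by a peracid.

On the left, S9 stands in a five-membered ring, bonded to two ring carbons, and carries no oxygen. The acid is built on a six-membered ring that also bears the cyano group. C7 stands on that ring, O4 is the doubly bonded oxygen on C7, O8 links C7 to O2, and H2 sits on O2. On the right, S9 carries O2 as a new doubly drawn oxygen, and the former H2 sits on O4. Reading the two sides against each other, two bonds form, S9-O2 and H2-O4, and two break, O2-H2 and O2-O8. O8-C7 rises to a double bond and C7-O4 drops to a single bond, so the acid on the right has O8 as its doubly bonded oxygen and O4 as the hydroxyl oxygen.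

For the energies, barriers are counted from the complex of the two partners; unless something else is named they are given in electronic energy, in the gas phase, at B3LYP-D3(BJ)/def2-SVP. For the bonds, the charges are IAO charges and the bond orders are of Wiberg's kind, in the IAO basis.

The atoms to watch are S9, O2 and O8, and in the calculation 2% into the stretch of the path in which the bonds change, the electronic energy at B3LYP-D3(BJ)/def2-SVP in the gas phase stands at 7.6 kcal/mol above the complex of the two partners; S9-O2 is 2.56 Å long (bond order 0.10), H2-O4 is 1.82 Å long (0.08), O2-H2 is 0.99 Å long (0.76), O2-O8 is 1.49 Å long (0.88).

Do the bonds change together or one after the other? Along the path H2-O4 lags behind O2-O8, and along the path O2-H2 lags behind S9-O2. The pair that carries H2 is the next to read: along the path H2-O4 and O2-H2 change together. The path runs in one stage.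

Where does the transition state lie? The transition state lies at 32% of the stretch of the path in which the bonds change. Judged by how far the bond changes have come, the transition state is early.

The climb to this saddle point gives the step a barrier in electronic energy above the complex of the two partners at B3LYP-D3(BJ)/def2-SVP in the gas phase that comes to 11.5 kcal/mol. Beside it stands a barrier in electronic energy above the complex of the two partners at ωB97M-V/def2-TZVP//B3LYP-D3(BJ)/def2-SVP in the gas phase that comes to 17.5 kcal/mol.

At O2, the bonds to S9 and O8 are the ones to read at the saddle point, and in the optimised structure 32% into the stretch of the path in which the bonds change, the electronic energy at B3LYP-D3(BJ)/def2-SVP in the gas phase stands at 11.5 kcal/mol above the complex of the two partners; S9-O2 is 2.23 Å long (bond order 0.40), H2-O4 is 1.74 Å long (0.11), O2-H2 is 1.00 Å long (0.75), O2-O8 is 1.78 Å long (0.55).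

The point at 32% of that stretch is not the path's end: its energy stands 54.9 kcal/mol above the minimum at the product end of the path. The step carries a reaction energy in electronic energy between the minima at the two ends of the path at B3LYP-D3(BJ)/def2-SVP in the gas phase that comes to -43.4 kcal/mol. The def2-SVP basis is too small for the bonds of oxidised sulfur. On the same geometries the more reliable ωB97M-V/def2-TZVP gives this step a reaction energy of -54.5 kcal/mol.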